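Look at the bonds you have to make and break in `CN(C)[c:8]1nc[cH:4][n:1][n:5]1.FC(F)(F)C[C:6]#[CH:2]>>CN(C)[c:8]1nc[cH:4][cH:2][c:6]1CC(F)(F)F.[N:1]#[N:5]`. C8-C6 and C4-C2 form, while C8-N5 and N1-C4 break.

Now walk around the left-hand ring, because you want to see where these bonds sit. The six-membered ring holds C8, which carries the dimethylamino group, then a ring nitrogen, a ring CH, C4, N1 and N5. The alkyne brings two carbons: C2, which carries a hydrogen, and C6, which carries the methylene with the trifluoromethyl group. What becomes of the ring? C6 joins C8 and C2 joins C4, so both alkyne carbons enter it. N1 and N5 stay bonded to each other and leave as dinitrogen. What remains is a new six-membered ring with one nitrogen, and in it the carbon bearing the dimethylamino group stands next to the carbon bearing the methylene.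

What sort of step is this, and how does its path run? The step drawn here, read from left to right, is a Diels-Alder reaction of a triazine or pyridazine with an alkyne in which dinitrogen leaves in the same kinetic step. From the saddle point the path followed at this level leads down to the aromatic ring and dinitrogen and passes the bicyclic adduct's geometry without stopping at a minimum.

The saddle point and the minima on both sides were optimised at B3LYP-D3(BJ)/def2-SVP, and every other level you meet here is a single point on those structures. So two questions are open. How high is this barrier, and how far does the number differ from one level to the next? Before any number, you need the convention: energies are given in electronic energy at B3LYP-D3(BJ)/def2-SVP in the gas phase and a barrier is counted from the separated molecules, unless something else is named.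

Take the three other levels in turn, and take the shifts before the barriers. What does the first change do? In electronic energy in the gas phase, the change from B3LYP-D3(BJ)/def2-SVP to M06-2X/def2-TZVP//B3LYP-D3(BJ)/def2-SVP raises the barrier, counted from the separated molecules, by 6.0 kcal/mol. And the second? In electronic energy in the gas phase, the change from B3LYP-D3(BJ)/def2-SVP to PBE0-D3(BJ)/def2-TZVP//B3LYP-D3(BJ)/def2-SVP moves the barrier, counted from the separated molecules, by 0.4 kcal/mol: the two values count as about the same. And the third? In electronic energy in the gas phase, the change from B3LYP-D3(BJ)/def2-SVP to ωB97M-V/def2-TZVP//B3LYP-D3(BJ)/def2-SVP raises the barrier, counted from the separated molecules, by 4.9 kcal/mol. What, then, are the barriers themselves? One set of structures, the saddle point and the minima on both sides as optimised at B3LYP-D3(BJ)/def2-SVP, gives a barrier in electronic energy above the separated molecules in the gas phase of 20.7 kcal/mol at B3LYP-D3(BJ)/def2-SVP, 26.7 kcal/mol at M06-2X/def2-TZVP, 21.1 kcal/mol at PBE0-D3(BJ)/def2-TZVP and 25.6 kcal/mol at ωB97M-V/def2-TZVP.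

Now turn to the other end of the step. What does the whole change, from the two starting molecules to the new ring and dinitrogen, come to? Keep the same order, starting from the level of the geometry. You begin with a -89.1 kcal/mol reaction energy at B3LYP-D3(BJ)/def2-SVP in the gas phase, in electronic energy, between the separate, relaxed molecules of the two sides. Next comes a -91.4 kcal/mol reaction energy at M06-2X/def2-TZVP//B3LYP-D3(BJ)/def2-SVP in the gas phase, in electronic energy, between the separate, relaxed molecules of the two sides. Then you have a -89.1 kcal/mol reaction energy at PBE0-D3(BJ)/def2-TZVP//B3LYP-D3(BJ)/def2-SVP in the gas phase, in electronic energy, between the separate, relaxed molecules of the two sides. The fourth entry is a -93.2 kcal/mol reaction energy at ωB97M-V/def2-TZVP//B3LYP-D3(BJ)/def2-SVP in the gas phase, in electronic energy, between the separate, relaxed molecules of the two sides.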